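Notes to self on one cycloaddition, forecast against calculation.

On seeing the structures, the forecaster thought of a dipolar cycloaddition that should close an isoxazoline ring in one go. The reaction is `C=C[C:3]#[N+:2][O-:7].O=C/[CH:8]=[CH:4]/C(F)(F)F>>C=C[C:3]1=[N:2][O:7][C@@H:8](C=O)[C@@H:4]1C(F)(F)F`. What the drawing shows: C3 is the carbon end of the three-atom unit C3, N2, O7 and carries a vinyl group. C4 carries the trifluoromethyl group and C8 carries the aldehyde. C3-C4 forms and O7-C8 forms, and the ring in the product has five members.

The forecaster reasoned that the aldehyde and the trifluoromethyl group would both pull electron density out of the alkene. It mistook C3 for the more nucleophilic end of the dipole, which in a nitrile oxide is the oxygen, and it reasoned that C4 would be the more electrophilic carbon of the enal. The forecaster concluded that the carbon-carbon contact should be the shorter of the two at the saddle point, and that the oxygen-carbon contact should stay longer. For the barrier, the forecaster argued that the two groups on the alkene would bring its accepting orbital down and should help it meet the donor orbital of the dipole. It thought the vinyl group would temper the dipole a little. The forecaster judged that a barrier in the usual range for this dipole with an activated alkene should result. The forecaster pictured both new bonds as still long and the ring as still open, so it expected an early transition state.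

Now the calculation, item by item. Names to keep straight: partner A is `C=C[C:3]#[N+:2][O-:7]`, which bears N2, C3 and O7, and partner B is `O=C/[CH:8]=[CH:4]/C(F)(F)F`, which bears C4 and C8. In the optimised saddle point the reacting atoms form a ring of five atoms, with the aldehyde carbonyl s-cis to the reacting double bond beside it, and the vibrational analysis shows a single imaginary frequency of 367i cm-1. As for the course of the path, the path has a single stage.

Geometry comes next. The carbon-carbon contact appears as C3-C4 measuring 2.17 Å at the transition state, against C3-C4 measuring 1.52 Å at the product end of the path. The blind forecast of 2.15 Å for C3-C4 at the transition state is 0.02 Å shorter than the calculated value and counts as a hit. The other contact is found as O7-C8 measuring 2.31 Å, and the ring ends with O7-C8 measuring 1.44 Å at the product end of the path. On that distance, the blind forecast of 2.45 Å for O7-C8 at the transition state is 0.14 Å longer than the calculated value and counts as a hit.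

How does the motion at the saddle point divide between the two contacts? In the calculation, of the stretching of the two forming bonds in the imaginary mode, C3-C4 makes up 69%, and of the stretching of the two forming bonds in the imaginary mode, O7-C8 makes up 31%.

A convention before any bond order: charges are IAO charges and bond orders are Wiberg bond orders in the IAO basis, at B3LYP-D3(BJ)/def2-SVP. The two contacts compare like this: the bond order of O7-C8 at the transition state, 0.21, is smaller than that of C3-C4, 0.32. The bonds already present are touched too: the saddle point has a bond order of 2.04 for C3-N2 at the transition state, a bond order of 1.55 for C4-C8 and a bond order of 1.43 for N2-O7. Expressed as progress, C3-C4 has covered 33% of the way to its product bond order, and O7-C8 has covered 22% of the way to its product bond order. Averaged, on average the two forming bonds stand at 27% of their change in bond order, and the same analysis yields a synchronicity of 0.80 at the transition state. Position on the path: the blind forecast that the transition state would be early holds: the transition state is early.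

Which way does charge flow, and which orbitals are close? By the computed charges, partner A has given up 0.08 e of charge at the transition state. For the frontier orbitals, the gap from the HOMO of partner B to the LUMO of partner A at B3LYP-D3(BJ)/def2-SVP, 6.1 eV, is larger than the gap from the HOMO of partner A to the LUMO of partner B at B3LYP-D3(BJ)/def2-SVP, 4.0 eV.

Energies come at the end of these notes. Convention, once: barriers are counted from the separated molecules; unless something else is named they are given in electronic energy, in the gas phase, at ωB97M-V/def2-TZVP//B3LYP-D3(BJ)/def2-SVP. The overall change is a reaction energy in electronic energy between the separate, relaxed molecules of the two sides at ωB97M-V/def2-TZVP//B3LYP-D3(BJ)/def2-SVP in the gas phase that comes to -47.0 kcal/mol. The barrier at the geometry level can be taken apart: the 17.5 kcal/mol of electronic energy to distort partner A, the 7.0 kcal/mol of electronic energy to distort partner B and the electronic interaction energy of -20.2 kcal/mol between them add up to the barrier of 4.3 kcal/mol in electronic energy above the separated molecules at B3LYP-D3(BJ)/def2-SVP in the gas phase. The refined single point on that geometry gives a barrier of 10.1 kcal/mol in electronic energy above the separated molecules at ωB97M-V/def2-TZVP//B3LYP-D3(BJ)/def2-SVP in the gas phase. For the height, the blind forecast of 12.0 kcal/mol for the barrier in electronic energy above the separated molecules at ωB97M-V/def2-TZVP//B3LYP-D3(BJ)/def2-SVP in the gas phase lies 1.9 kcal/mol over the calculated value and counts as a hit.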